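The bonds to be made and broken are set out by the atom labels of the reaction `CC[C:1](C)=[C:9]=O.CCC[CH:7]=[O:2]>>CCC[C@H:7]1[C@:1](C)(CC)[C:9](=O)[O:2]1`. As drawn, from left to right, this step is a [2+2] cycloaddition of a ketene with a carbonyl compound to a beta-lactone. The ketene, `CC[C:1](C)=[C:9]=O`, contains a chain of three atoms joined by two double bonds: C1, C9 and the unlabelled oxygen on C9. C1 stands at the carbon end of that chain and bears a methyl group and an ethyl group. C9 is bonded only to C1 and to its oxygen. The aldehyde, `CCC[CH:7]=[O:2]`, is butanal: C7 is doubly bonded to O2 and bears one hydrogen and a propyl group. Two bonds form between the molecules. C1-C7 joins the alkyl-bearing ketene carbon to the aldehyde carbon, and C9-O2 joins the central ketene carbon to the aldehyde oxygen. In the same step, C1-C9 drops to a single bond, and C7-O2 drops to a single bond. The methyl, ethyl and propyl groups and the hydrogen on C7 stay on the atoms that carry them in the reactants. New in the product, `CCC[C@H:7]1[C@:1](C)(CC)[C:9](=O)[O:2]1`, is a four-membered ring of C1, C7, O2 and C9. C1 now has four carbon neighbours: the methyl carbon, the ethyl group's methylene carbon, C7 and C9. C7 bears the hydrogen, the propyl group, C1 and O2. C9 is now the carbonyl carbon of the lactone, bonded to its exocyclic oxygen, C1 and O2. The product is drawn with a defined configuration at both C1 and C7. Both barriers are electronic energies in the gas phase, counted from the separated molecules, on geometries from B3LYP-D3(BJ)/def2-SVP. Between B3LYP-D3(BJ)/def2-SVP and B3LYP-D3(BJ)/def2-TZVP this step's barrier moves by +3.1 kcal/mol: from 22.3 kcal/mol to 25.4 kcal/mol. Of its class 357 steps are computed alike: for them that move has a median of +3.0 kcal/mol, and eight of ten lie between +2.2 kcal/mol and +4.1 kcal/mol: this step lies inside that span. The barrier at B3LYP-D3(BJ)/def2-SVP with the class's median added came within 1.1 kcal/mol of the barrier at B3LYP-D3(BJ)/def2-TZVP in eight of ten or more of these steps: allow for as much on a next step of the class. Held against this step: the sum, 25.3 kcal/mol, lies 0.1 kcal/mol from the barrier at B3LYP-D3(BJ)/def2-TZVP, 25.4 kcal/mol: inside the allowance.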